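Here is what has to be made and broken: in `c12ccccc2cc(c[n:2]1)C#CCCC#Cc1cc2c(nc1)cccc2.C([CH2:9][Br:8])=C>>c12ccccc1cc(C#CCCC#Cc1c[n+:2]([CH2:9]C=C)c3c(cccc3)c1)cn2.[Br-:8]`, N2-C9 forms and C9-Br8 breaks. The change drawn is an SN2 attack on an alkyl halide by the ring nitrogen of a pyridine-type ring. The substrate carries two identical fused ring systems, joined through two triple bonds and a two-carbon chain, and each ring system has one ring nitrogen. Only N2 reacts in the step as drawn; the other nitrogen stays neutral in the product. In the product N2 bears a formal positive charge and carries the allyl group, with its carbon-carbon double bond intact, and Br8 stands alone as bromide.

A chemist planning this wants one figure for the barrier, but one saddle point can be quoted in several ways. How high is it? In which kind of energy is it quoted? And from what zero is it counted?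

For the figures, the measure is gas-phase electronic energy, from the separated molecules, except where stated. The origin of both geometries and energies is OrbMol v2, a neural network potential. In the calculation the step has a barrier of 27.1 kcal/mol, in electronic energy, above the separated molecules. The path began from a single starting conformer.

Now the kind of energy. The treatment of low modes after Grimme gives each vibration an entropy between that of a harmonic oscillator and that of a free rotor, closer to the rotor the softer the vibration, and it leaves zero-point energy and enthalpy harmonic. In free energy (low modes treated after Grimme, 298 K, 1 atm), the barrier counted from the isolated molecules lies 13.7 kcal/mol higher than in electronic energy. Quoted this way, the step has a barrier of 40.8 kcal/mol, in free energy, above the separated molecules.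

Next, the zero. Two partners can be counted as separate molecules, or as the pair they form. Counting from the two partners' complex instead of the separated molecules adds 4.5 kcal/mol to the electronic barrier. That gives the same saddle point a barrier of 31.6 kcal/mol, in electronic energy, above the complex of both partners. It also carries a barrier of 33.7 kcal/mol, in free energy, above the complex of the two partners. The potential was trained to match ωB97M-V in def2-TZVPD.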